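`C[C:2]1(C)[CH:3]=[CH:6][CH:9]=[CH:8][S:4]1>>C[C:2](C)=[CH:3]/[CH:6]=[CH:9]\[CH:8]=[S:4]`

`C[C:2]1(C)[S:4][CH:8]=[CH:9][CH:6]=[C:3]1c1ccc([N+](=O)[O-])cc1>>C[C:2](C)=[C:3](c1ccc([N+](=O)[O-])cc1)/[CH:6]=[CH:9]\[CH:8]=[S:4]`

One class holds both reactions shown: taken from left to right as drawn, either one is a six-electron ring opening of a 2H-thiopyran, in which the bond from sulfur to the saturated ring carbon breaks, to an open-chain thiocarbonyl compound with a cis middle double bond.

The hydrogen member and the 4-nitrophenyl member share one set of reacting atoms, S4, C2, C3, C6, C9 and C8, and one set of bond changes. On the left-hand side of each reaction stands a six-membered ring in which S4 is bonded to C2 and C8, C2 is saturated and carries two methyl groups, and double bonds join C3 to C6 and C9 to C8. On the right-hand side of each stands an open chain that runs from C2 through C3, C6, C9 and C8 to S4 at its end. S4-C2 is lost. C3-C6 and C9-C8 each drop to a single bond. C2-C3, C6-C9 and S4-C8 each rise to a double bond. One group separates the two members, and it stands on C3: a hydrogen atom in the hydrogen member, a 4-nitrophenyl group in the 4-nitrophenyl member. C3 is itself an atom whose bonds change. On the left-hand side the group stands on a ring carbon that is double-bonded to C6 and adjacent to C2, one end of the lost bond. On the right-hand side it stands on a chain carbon that is double-bonded to C2 and singly bonded to C6. The nitro group lies further off, at the position of the benzene ring opposite the carbon bonded to C3.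

Structures are not part of the comparison: reactants and products are those of B3LYP-D3(BJ)/def2-SVP, and so are the harmonic frequencies; for both members the reaction energy is taken between the reactant and the product, each at its lowest located minimum, right-hand side less left-hand side; which member has the lower, that is the more negative, reaction energy is said only for differences above 1.0 kcal/mol; the four reaction energies are computed at B3LYP-D3(BJ)/def2-SVP for the gas phase; each free energy is that of ideal gases at 1 atm and 298.15 K.

In electronic energy the hydrogen member shows a reaction energy of 10.9 kcal/mol, the 4-nitrophenyl member one of 15.5 kcal/mol: the hydrogen member is lower in reaction energy by 4.6 kcal/mol.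

Taken in free energy, the reaction energy is 7.8 kcal/mol in the hydrogen member's case and 13.0 kcal/mol in the 4-nitrophenyl member's; the two differ by 5.2 kcal/mol, with the hydrogen member the lower.

The difference, the 4-nitrophenyl member's reaction energy less the hydrogen member's, is itself a reaction energy: that of a formal exchange, the 4-nitrophenyl member's reaction run forwards and the hydrogen member's run backwards.

The shifts from electronic energy to free energy are -3.1 kcal/mol (the hydrogen member) and -2.5 kcal/mol (the 4-nitrophenyl member); with its sign, the difference is +4.6 kcal/mol before and +5.2 kcal/mol after the change, 0.6 kcal/mol apart.

For 222 pairs from 205 reactions of the class, signs aside, the median is 2.8 kcal/mol for a reaction energy's shift and 0.3 kcal/mol for a difference's change, and 0.6 kcal/mol bounds the change in eight pairs out of ten; of 181 pairs with a lower member in electronic energy, that member is still the lower in free energy in 171, the other one in none, and the call is too close in 10; this pair is part of that count.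

For a pair of the class that was not counted, estimate the difference in free energy by the one in electronic energy; eight times out of ten the two lie within 0.6 kcal/mol; the lower member stays the lower in 171 of 181 pairs that can be ranked; one reaction energy alone shifts by 2.8 kcal/mol in the median, at least double the 0.3 kcal/mol of a difference; what is measured is the change of the kind of energy, not the error of the harmonic treatment.

In this pair the difference changes by 0.6 kcal/mol, within the rule's 0.6 kcal/mol; and the hydrogen member keeps the lower reaction energy from electronic energy to free energy.

How often such an estimate holds was counted on some computed cases of the class; for further cases it may hold less often.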